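`C/[N+:8]([O-:5])=[CH:2]/c1cccc(C(F)(F)F)c1.C[C:9]#[CH:1]`

Two bonds have to be made, C2-C9 and O5-C1, to get from left to right in `C/[N+:8]([O-:5])=[CH:2]/c1cccc(C(F)(F)F)c1.C[C:9]#[CH:1]>>C[N:8]1[O:5][CH:1]=[C:9](C)[C@H:2]1c1cccc(C(F)(F)F)c1`. On the left, C2 carries the aryl ring with its trifluoromethyl group and is double-bonded to N8, which holds O5 and a methyl group. In the alkyne, C9 carries a methyl group and C1 carries a hydrogen. On the way across, C2-N8 drops to a single bond and C9-C1 drops to a double bond. The product is a ring of five atoms, with O5 bonded to N8 and to C1.

The step drawn here, read from left to right, is a 1,3-dipolar cycloaddition of a nitrone to an alkyne.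

A chemist deciding whether to try this has plain questions. How high is the barrier? How much energy comes out between the two sides? And how far does each number differ from one level of theory to another?

At the saddle point the reacting atoms form a ring of five atoms. That saddle point and the minima on both sides were optimised at B3LYP-D3(BJ)/def2-SVP, and every other level below is a single point on those geometries. Unless the sentence names something else, read every energy as electronic energy at B3LYP-D3(BJ)/def2-SVP in the gas phase and every barrier as measured from the separated molecules. The level that found the structures gives a barrier that comes to 13.1 kcal/mol above the separated molecules, in electronic energy at B3LYP-D3(BJ)/def2-SVP in the gas phase. The whole step comes out at a reaction energy that comes to -42.8 kcal/mol between the separate, relaxed molecules of the two sides, in electronic energy at B3LYP-D3(BJ)/def2-SVP in the gas phase.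

Now the single points, one functional after another. PBE0-D3(BJ)/def2-SVP keeps the basis set of the geometry's own level. For the climb, the calculation arrives at a barrier that comes to 11.8 kcal/mol above the separated molecules, in electronic energy at PBE0-D3(BJ)/def2-SVP//B3LYP-D3(BJ)/def2-SVP in the gas phase. The step as a whole stands at a reaction energy that comes to -50.4 kcal/mol between the separate, relaxed molecules of the two sides, in electronic energy at PBE0-D3(BJ)/def2-SVP//B3LYP-D3(BJ)/def2-SVP in the gas phase. Set against the starting figure, in electronic energy in the gas phase, the change from B3LYP-D3(BJ)/def2-SVP to PBE0-D3(BJ)/def2-SVP//B3LYP-D3(BJ)/def2-SVP lowers the barrier, counted from the separated molecules, by 1.3 kcal/mol.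

The remaining two levels share a second basis set. Take ωB97M-V/def2-TZVP next. Its climb is a barrier that comes to 17.4 kcal/mol above the separated molecules, in electronic energy at ωB97M-V/def2-TZVP//B3LYP-D3(BJ)/def2-SVP in the gas phase. For the whole step, the entry is a reaction energy that comes to -45.1 kcal/mol between the separate, relaxed molecules of the two sides, in electronic energy at ωB97M-V/def2-TZVP//B3LYP-D3(BJ)/def2-SVP in the gas phase. As a shift, in electronic energy in the gas phase, the change from B3LYP-D3(BJ)/def2-SVP to ωB97M-V/def2-TZVP//B3LYP-D3(BJ)/def2-SVP raises the barrier, counted from the separated molecules, by 4.3 kcal/mol.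

That leaves ωB97X-D/def2-TZVP. Here the saddle point sits at a barrier that comes to 20.1 kcal/mol above the separated molecules, in electronic energy at ωB97X-D/def2-TZVP//B3LYP-D3(BJ)/def2-SVP in the gas phase. The two ends of the step are separated by a reaction energy that comes to -42.9 kcal/mol between the separate, relaxed molecules of the two sides, in electronic energy at ωB97X-D/def2-TZVP//B3LYP-D3(BJ)/def2-SVP in the gas phase. Set once more against the starting figure, in electronic energy in the gas phase, the change from B3LYP-D3(BJ)/def2-SVP to ωB97X-D/def2-TZVP//B3LYP-D3(BJ)/def2-SVP raises the barrier, counted from the separated molecules, by 7.0 kcal/mol.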